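Student: What has to happen to the bonds in `C[C:8]#[CH:2].COc1cccc([S:1][OH:7])c1>>COc1cccc([S@:1]([C:8](C)=[CH2:2])=[O:7])c1`?

Tutor: C2-H7 and C8-S1 are the two bonds to make, and O7-H7 is the one to break. The step drawn here, read from left to right, is a syn addition of a sulfenic acid to an alkyne over five centres, giving the vinyl sulfoxide. Take the partners one at a time. The alkyne is propyne: C2 is its end carbon and carries one hydrogen, and C8 is the inner carbon and carries the methyl group. The sulfenic acid has S1 bonded to a benzene ring and to O7, and O7 carries H7. On that ring a methoxy group stands meta to S1. H7 passes from O7 to C2, which then has two hydrogens, and the product has a terminal methylene at C2. S1 bonds to C8, whose three neighbours in the product are the methyl carbon, C2 and S1. C2-C8 is drawn triple in propyne and double in the product. S1 has three neighbours in the product: the ring carbon, C8 and O7. The sulfur-oxygen bond, drawn single in the acid, is drawn double there, and the product is drawn with one defined configuration at S1.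

Barriers are told in electronic energy, at B3LYP-D3(BJ)/def2-SVP; a solvent model enters by single points alone, on the geometries optimised in the gas phase; as its zero a barrier has the separated molecules. From the gas phase to a conductor-like polarizable continuum model of toluene this step's barrier goes from 6.4 kcal/mol to 8.4 kcal/mol, a shift of +2.0 kcal/mol with the change of medium. In the class as counted, 338 steps, a median shift of +1.8 kcal/mol is found, and a span of +1.4 kcal/mol to +2.1 kcal/mol for eight of ten; this step is one of the counted; it lies within that span. Where a further step of this class comes in, add 1.8 kcal/mol to its barrier in the gas phase to estimate the one in the conductor-like model of toluene, plus or minus 0.4 kcal/mol (so far does the span reach from its median); the margin speaks of the shift alone and leaves open whether the continuum model is right. Carried out on this step, the rule gives 6.4 kcal/mol plus 1.8 kcal/mol, that is 8.2 kcal/mol, and the calculation in the conductor-like model of toluene has 8.4 kcal/mol, and that leaves 0.2 kcal/mol, inside the margin; the barrier in the gas phase, left as it is, lies 2.0 kcal/mol from the value computed in the conductor-like model of toluene.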